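`O=[C:4]1[CH2:5]/[C:8](=C\OC(F)(F)F)[O:2]1`

A trifluoromethoxy group sits on the alkylidene carbon attached to C8 in the step drawn as `O=[C:4]1[CH2:5]/[C:8](=C\OC(F)(F)F)[O:2]1>>O=[C:4]=[CH2:5].FC(F)(F)OC=[C:8]=[O:2]`. The step drawn here, read from left to right, is a [2+2] cycloreversion of a 4-alkylidene beta-lactone to two ketenes. The reactant, `O=[C:4]1[CH2:5]/[C:8](=C\OC(F)(F)F)[O:2]1`, is built on a four-membered ring of three carbons and one oxygen. At C4 the ring holds a carbonyl group, and C4 is bonded to the ring oxygen O2. C5 is a methylene carbon, bonded to C4 and to C8, and it bears two hydrogens and no other substituent. C8 closes the ring through O2 and carries the exocyclic double bond to the alkylidene carbon, which bears one hydrogen and the trifluoromethoxy group. The product side holds two molecules. The unsubstituted ketene `[CH2:5]=[C:4]=O` contains C4, C5 and the carbonyl oxygen of the reactant. The substituted ketene `[O:2]=[C:8]=COC(F)(F)F` contains C8, O2 and the alkylidene carbon with its trifluoromethoxy group. Two bonds break, C5-C8 and C4-O2, and they are opposite edges of the ring. No pair of atoms that is unbonded in the reactant is bonded on the product side. What is new there is a second bond within two existing pairs: C5-C4 rises to a double bond in one ketene, and O2-C8 rises to a double bond in the other. The geometries, the harmonic frequencies and the energies all come from one level, B3LYP-D3(BJ)/def2-SVP in the gas phase; a reaction energy here is the product side's energy less the reactant side's, taken between the separate, relaxed molecules of the two sides; throughout this class one molecule becomes two. In electronic energy the reaction energy is 35.6 kcal/mol, with zero-point energy 30.5 kcal/mol: this step's correction comes to -5.1 kcal/mol. Zero-point energy is what vibrations hold even at absolute zero; two molecules made from one have fewer vibrations together than the one had. Class aside, over 8,144 computed steps in which one molecule becomes two, none larger than 24 non-hydrogen atoms, the middle one of the corrections is -3.8 kcal/mol; four in five stay between -5.0 kcal/mol and -2.4 kcal/mol; without a class to go by, the estimate is the electronic reaction energy less 3.8 kcal/mol, give or take 1.4 kcal/mol. For the 54 steps counted in this class alone the correction has a median of -4.9 kcal/mol and spans -5.3 kcal/mol to -4.5 kcal/mol in four cases of five; this step lies inside that range. Knowing the class sharpens the estimate: take 4.9 kcal/mol off the electronic reaction energy of a further step to reach the one with zero-point energy, margin 0.4 kcal/mol, that range's farthest reach from its median; neither margin says how accurate a reaction energy is at this level: each measures the spread of the correction. On this step the coarser rule gives 31.8 kcal/mol against 30.5 kcal/mol computed: 1.3 kcal/mol apart, inside the coarser rule's margin of 1.4 kcal/mol. The class's rule yields 35.6 kcal/mol less 4.9 kcal/mol, that is 30.7 kcal/mol, and leaves 0.2 kcal/mol to the computed 30.5 kcal/mol: inside the class's margin of 0.4 kcal/mol; of the two the class's rule lands nearer.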